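Let us start at the board with what sits on and next to the reacting atoms, taking the methoxymethyl member as our drawn case: `C1CC[CH:2]=[N+:6]([O-:5])C1.COC[C:1]#[N:7]>>COC[C:1]1=[N:7][C@@H:2]2CCCC[N:6]2[O:5]1`. The ring partner `[O-:5][N+:6]1=[CH:2]CCCC1` is common to all four members. It has six ring atoms, with C2 doubly bonded to the positively charged N6, and N6 also carries the negatively charged O5. C2 bears one hydrogen and a ring methylene, and N6 bears a ring methylene of its own.

The other partner always has a cyano group, C1 triply bonded to N7, and the group on C1 is what varies. It stands directly on a reacting atom, and in every member the atom joined to C1 is a carbon. In `COC[C:1]#[N:7]` that carbon is a methylene with an oxygen on it. In the 1,3-dioxolan-2-yl member, `[N:7]#[C:1]C1OCCO1`, it belongs to a five-membered ring and has two oxygens on it. In the oxazol-2-yl member, `[N:7]#[C:1]c1ncco1`, it again belongs to a five-membered ring and stands between an oxygen and a nitrogen. In the propyl member, `CCC[C:1]#[N:7]`, it is a methylene in a plain carbon chain. We thus have two open chains and two rings on C1.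

What the members share is the reaction. Two bonds form, C2-N7 and O5-C1, and the reacting atoms C1, N7, C2, N6 and O5 make a ring of five atoms at the transition state. In the drawn product, C2-N6 drops to a single bond, and C1 and N7 are joined by a double bond.

How high is the climb to that ring for each group on C1? And what else changes from member to member along with it?

For the energies we keep one convention: unless something else is named, an energy here is an electronic energy at ωB97M-V/def2-TZVP on geometries from B3LYP-D3(BJ)/def2-SVP in the gas phase and a barrier is counted from the separated molecules. Now the climb itself. In rising order of the barrier in electronic energy above the separated molecules at ωB97M-V/def2-TZVP//B3LYP-D3(BJ)/def2-SVP in the gas phase: the 1,3-dioxolan-2-yl member, 4.0 kcal/mol; the oxazol-2-yl member, 8.1 kcal/mol, and the propyl member, 8.2 kcal/mol, and the methoxymethyl member, 8.9 kcal/mol, about the same. Across the four, the calculation puts a range of 4.9 kcal/mol between the lowest and the highest value of the barrier in electronic energy above the separated molecules at ωB97M-V/def2-TZVP//B3LYP-D3(BJ)/def2-SVP in the gas phase in the series.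

Let us take one other quantity at a time, starting with the reaction energy. For the ring closure drawn above we have a reaction energy for the methoxymethyl member of -27.2 kcal/mol in electronic energy between the separate, relaxed molecules of the two sides at ωB97M-V/def2-TZVP//B3LYP-D3(BJ)/def2-SVP in the gas phase. Beside it we write a reaction energy for the 1,3-dioxolan-2-yl member of -31.7 kcal/mol in electronic energy between the separate, relaxed molecules of the two sides at ωB97M-V/def2-TZVP//B3LYP-D3(BJ)/def2-SVP in the gas phase. Next comes a reaction energy for the oxazol-2-yl member of -29.1 kcal/mol in electronic energy between the separate, relaxed molecules of the two sides at ωB97M-V/def2-TZVP//B3LYP-D3(BJ)/def2-SVP in the gas phase. The remaining entry is a reaction energy for the propyl member of -28.2 kcal/mol in electronic energy between the separate, relaxed molecules of the two sides at ωB97M-V/def2-TZVP//B3LYP-D3(BJ)/def2-SVP in the gas phase.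

Now a single distance: how long is C2-N7 at the transition state? In rising order of the length of C2-N7 at the transition state: the methoxymethyl member, 2.06 Å, and the propyl member, 2.07 Å, about the same; the oxazol-2-yl member, 2.11 Å, and the 1,3-dioxolan-2-yl member, 2.13 Å, about the same.

For how far the bonds have come, we turn to bond orders: bond orders are Wiberg bond orders in the IAO basis, at B3LYP-D3(BJ)/def2-SVP. Where do the two new bonds stand on average? On average the two forming bonds stand at 43% of their change in bond order at the transition state of the methoxymethyl member, and on average the two forming bonds stand at 39% of their change in bond order at the transition state of the 1,3-dioxolan-2-yl member. For the other two, on average the two forming bonds stand at 42% of their change in bond order at the transition state of the oxazol-2-yl member, and on average the two forming bonds stand at 40% of their change in bond order at the transition state of the propyl member.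

Where on the path does each saddle point lie? The transition state of the methoxymethyl member is central, and the transition state of the 1,3-dioxolan-2-yl member is early. Of the other two, the transition state of the oxazol-2-yl member is central, and the transition state of the propyl member is central.

How evenly do the two new bonds form? We write down a synchronicity of 0.91 at the transition state of the methoxymethyl member, beside a synchronicity of 0.88 at the transition state of the 1,3-dioxolan-2-yl member. The other two members carry a synchronicity of 0.86 at the transition state of the oxazol-2-yl member and a synchronicity of 0.95 at the transition state of the propyl member.

Let us finish by looking at the propyl member bond by bond. C2-N7 has covered 38% of the way to its product bond order at the transition state of the propyl member, and O5-C1 has covered 42% of the way to its product bond order. O5-C1 and C2-N7 are about equally far along at the transition state of the propyl member.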